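Read as drawn, `COC(=O)[CH:4]=[N+:3]=[N-:6].CC(=O)[C:7]#[CH:1]>>COC(=O)[C@H:4]1[N:3]=[N:6][CH:1]=[C:7]1C(C)=O` places a methyl ester group on C4 and an acetyl group on C7. In the diazo compound `COC(=O)[CH:4]=[N+:3]=[N-:6]`, C4 also bears one hydrogen and is doubly bonded to N3, which is doubly bonded to the terminal atom N6; the formal charges are plus on N3 and minus on N6. The carbonyl carbon of the ester group is bonded directly to C4. In the alkyne `[CH:1]#[C:7]C(C)=O`, C7 and C1 share the triple bond, the carbonyl carbon of the acetyl group is bonded directly to C7, and the terminal carbon C1 bears one hydrogen. The step drawn here, read from left to right, is a 1,3-dipolar cycloaddition of a diazo compound to an alkyne.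

Two bonds form in this step, and each joins an end of one molecule to an end of the other. C4-C7 forms between the carbon of the diazo unit and the alkyne carbon that holds the acetyl group, so the carbon bearing the ester group and the carbon bearing the acetyl group end up as direct neighbours. N6-C1 forms between the terminal nitrogen and the terminal alkyne carbon. C4-N3 drops to a single bond. C7-C1 drops to a double bond. At the saddle point the reacting atoms C4, N3, N6, C1 and C7 form a ring of five atoms. The product `COC(=O)[C@H:4]1[N:3]=[N:6][CH:1]=[C:7]1C(C)=O` holds a new five-membered ring, in which C4 is a stereocentre bearing its hydrogen and the ester group, C1 and C7 are joined by the ring's carbon-carbon double bond, and the adjacent atoms N3 and N6 carry no formal charge. The ester and acetyl groups are drawn unchanged on both sides of the arrow.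

Counted from the separated molecules; in this class two molecules meet at the saddle point; all at B3LYP-D3(BJ)/def2-SVP in the gas phase, the geometries and harmonic frequencies too. Added here is the change in zero-point energy, the energy that a molecule's vibrations keep even at absolute zero. This reaction's barrier: 11.7 kcal/mol in electronic energy, 12.6 kcal/mol with zero-point energy; the correction is +0.9 kcal/mol. 227 reactions counted for the class: a median correction of +0.8 kcal/mol, four in five between +0.5 kcal/mol and +1.2 kcal/mol. Among these reactions a correction of +0.8 kcal/mol brought the electronic barrier to the one with zero-point energy, within a margin of 0.4 kcal/mol, in at least four cases in five. Here: 11.7 kcal/mol plus 0.8 kcal/mol makes 12.5 kcal/mol, against 12.6 kcal/mol computed: 0.1 kcal/mol apart, inside the margin.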